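Let us look at the board before anything else. In `[CH2:5]=[C:1]=O` we have C1 carrying the oxygen and double-bonded to C5, a methylene end with two hydrogens. In `C[C:8](Cl)=[C:4]=O` we have C4 carrying the oxygen and double-bonded to C8, and C8 bears a methyl group and a chlorine. Going across to `C[C:8]1(Cl)[C:1](=O)[CH2:5][C:4]1=O`, C5-C4 forms, C1-C8 forms, C5-C1 drops to a single bond and C8-C4 drops to a single bond. The product is drawn with a four-membered ring carrying two carbonyl groups.

As drawn, from left to right, this step is a [2+2] cycloaddition of two ketenes to a cyclobutane-1,3-dione.

What should this pairing cost? The forecaster reasoned that C5, the open methylene end, would attack C4. The forecaster mistakenly thought that the methyl and chloro groups on C8 would stabilize a developing electron deficiency there, whereas attack on C4 would make C8 enolate-like and electron-rich. It reasoned that the chlorine would increase the electrophilic character of C4. That match should ease the climb, but the awkward orbital geometry and the new ring should still exact a price. The forecaster judged the cumulated double bonds to be weak and high in energy. Trading two pi bonds for two sigma bonds should therefore pay off clearly even with the new ring to build.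

Now we need numbers. Barriers are counted from the separated molecules; unless something else is named they are given in electronic energy, in the gas phase, at ωB97M-V/def2-TZVP//B3LYP-D3(BJ)/def2-SVP. For the climb from the two ketenes to the saddle point, the calculation gives a barrier in electronic energy above the separated molecules at ωB97M-V/def2-TZVP//B3LYP-D3(BJ)/def2-SVP in the gas phase that comes to 12.6 kcal/mol. The blind forecast of 22.0 kcal/mol for the barrier in electronic energy above the separated molecules at ωB97M-V/def2-TZVP//B3LYP-D3(BJ)/def2-SVP in the gas phase lies 9.4 kcal/mol over the calculated value. Across the whole step, we find a -30.8 kcal/mol reaction energy in electronic energy between the separate, relaxed molecules of the two sides at ωB97M-V/def2-TZVP//B3LYP-D3(BJ)/def2-SVP in the gas phase. The blind forecast of -32.0 kcal/mol for the reaction energy in electronic energy between the separate, relaxed molecules of the two sides at ωB97M-V/def2-TZVP//B3LYP-D3(BJ)/def2-SVP in the gas phase lies 1.2 kcal/mol under the calculated value and counts as a hit.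

Back to the saddle point, and to what we mean by its height. We began from the bare electronic energy. The next rung of our ladder carries zero-point energy, and there we have a barrier in electronic energy with zero-point energy above the separated molecules at ωB97M-V/def2-TZVP//B3LYP-D3(BJ)/def2-SVP in the gas phase that comes to 14.7 kcal/mol. The enthalpy of activation is the heat content of the saddle point minus that of the separated molecules, with zero-point and thermal energy included. That quantity comes out as a barrier in enthalpy above the separated molecules at ωB97M-V/def2-TZVP//B3LYP-D3(BJ)/def2-SVP in the gas phase that comes to 13.6 kcal/mol. Free energy is the next rung, with a barrier in free energy (harmonic, 1 atm) above the separated molecules at ωB97M-V/def2-TZVP//B3LYP-D3(BJ)/def2-SVP in the gas phase that comes to 26.8 kcal/mol. Giving the low modes their other treatment, we have a barrier in free energy (low modes after Grimme, 1 atm) above the separated molecules at ωB97M-V/def2-TZVP//B3LYP-D3(BJ)/def2-SVP in the gas phase that comes to 26.9 kcal/mol. Changing the standard state moves us to a barrier in free energy (harmonic, 1 M) above the separated molecules at ωB97M-V/def2-TZVP//B3LYP-D3(BJ)/def2-SVP in the gas phase that comes to 24.9 kcal/mol. Both changes applied at once bring us to a barrier in free energy (low modes after Grimme, 1 M) above the separated molecules at ωB97M-V/def2-TZVP//B3LYP-D3(BJ)/def2-SVP in the gas phase that comes to 25.0 kcal/mol.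

Now we keep the geometries and change the method. The barrier in electronic energy above the separated molecules in the gas phase, always with the saddle point and the minima on both sides as optimised at B3LYP-D3(BJ)/def2-SVP, comes to 8.0 kcal/mol at B3LYP-D3(BJ)/def2-SVP, 4.0 kcal/mol at PBE0-D3(BJ)/def2-SVP, 10.7 kcal/mol at ωB97X-D/def2-SVP and 12.6 kcal/mol at ωB97M-V/def2-TZVP. Taking these one at a time, in electronic energy in the gas phase, the change from B3LYP-D3(BJ)/def2-SVP to PBE0-D3(BJ)/def2-SVP//B3LYP-D3(BJ)/def2-SVP lowers the barrier, counted from the separated molecules, by 4.0 kcal/mol. In the same way, in electronic energy in the gas phase, the change from B3LYP-D3(BJ)/def2-SVP to ωB97X-D/def2-SVP//B3LYP-D3(BJ)/def2-SVP raises the barrier, counted from the separated molecules, by 2.7 kcal/mol.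

Last, the medium. We start with two continuum treatments of one solvent. Going from the gas phase to a conductor-like polarizable continuum model of toluene at B3LYP-D3(BJ)/def2-SVP, in electronic energy, lowers the barrier, counted from the separated molecules, by 2.6 kcal/mol. Going from the gas phase to the SMD (solvation model based on density) continuum model of toluene at B3LYP-D3(BJ)/def2-SVP, in electronic energy, lowers the barrier, counted from the separated molecules, by 3.0 kcal/mol. Turning to the second solvent, going from the gas phase to a conductor-like polarizable continuum model of acetonitrile at B3LYP-D3(BJ)/def2-SVP, in electronic energy, lowers the barrier, counted from the separated molecules, by 5.1 kcal/mol. Going from the gas phase to the SMD (solvation model based on density) continuum model of acetonitrile at B3LYP-D3(BJ)/def2-SVP, in electronic energy, lowers the barrier, counted from the separated molecules, by 5.9 kcal/mol.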